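Let us put the epoxide on the board, `C[C@:2]1(C=O)[O:3][CH2:1]1`, and begin where the forecaster began. The forecaster pictured the step as a ring opening that should leave C1 as a two-coordinate carbon. That carbon would hold only its remaining hydrogen and O3. We can read the same thing off the drawing of the product, `C[C@H:2](C=O)[O+:3]=[CH-:1]`. The three-membered ring is made of C1, C2 and O3. C2 carries the methyl group and the formyl group, and C1 carries two hydrogens, one of which is H1. In the step, C2-C1 breaks, C1-H1 breaks and C2-H1 forms. Oxygen stays bonded to both carbons, so what was a ring becomes an open chain. The reacting atoms C1, C2 and H1 make a ring of three at the saddle point.

Now the forecaster's line of thought toward the barrier. The forecaster reasoned that the step run backward would be a carbene inserting into a neighbouring carbon-hydrogen bond. It reasoned that such an insertion should be easy, so that the reverse climb would be small. The forward barrier was therefore expected to be governed by the cost of reaching the product. The forecaster argued that a carbon-carbon bond would be lost, and that opening the small ring and lone-pair donation from O3 to C1 would repay only part of it. The formyl and methyl groups on C2 were expected to help somewhat, and the forecaster reasoned that the barrier would stay very high all the same.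

From there it went on to the geometry. The forecaster reasoned that a step this costly should have a late transition state, one that would look like the product. It expected H1 to sit close to C2 already, and it expected the C1-H1 distance to be strongly stretched.

So what do we find when we look at the saddle point itself? We start from the ring as it stands before anything moves, where the calculation gives a C1-H1 distance of 1.10 Å at the reactant end of the path and a C2-C1 distance of 1.48 Å. For the saddle point the calculation gives 1.19 Å for C2-H1 and 1.58 Å for C1-H1 and 1.89 Å for C2-C1 at the transition state. For reference, the finished bond on the other side shows a C2-H1 distance of 1.11 Å at the product end of the path.

Distances are one way to ask how far things have gone, and bond orders are another. A word on conventions for these: the bond orders are of Wiberg's kind, in the IAO basis and the charges are IAO charges, at B3LYP-D3(BJ)/def2-SVP. The calculation gives a bond order of 0.66 for C2-H1 at the transition state and a bond order of 0.22 for C1-H1. For the ring bond it gives a bond order of 0.35 for C2-C1. Expressed as progress, on average the three forming and breaking bonds stand at 72% of their change in bond order. On the way the changes are distributed, along the path the bonds change in one stage, and the calculation gives a synchronicity of 0.97 at the transition state.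

What does H1 carry while it moves? The calculation gives H1 with a charge of 0.13 e at the reactant end of the path and then H1 with a charge of 0.18 e at the transition state.

Now we need the energies, and again a convention comes with them: what follows is electronic energy at ωB97M-V/def2-TZVP on geometries from B3LYP-D3(BJ)/def2-SVP in the gas phase wherever nothing else is named, with each barrier counted from the minimum at the reactant end of the path. The calculation gives a reaction energy of 51.2 kcal/mol in electronic energy between the minima at the two ends of the path at ωB97M-V/def2-TZVP//B3LYP-D3(BJ)/def2-SVP in the gas phase. For the climb to the saddle point it gives a barrier of 80.9 kcal/mol in electronic energy above the minimum at the reactant end of the path at ωB97M-V/def2-TZVP//B3LYP-D3(BJ)/def2-SVP in the gas phase. At this level the reverse climb, which is this barrier less the reaction energy, comes out higher than the small one the forecaster expected.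

With that on the board we can go through the guesses one at a time. On the height of the climb, the blind forecast of 72.0 kcal/mol for the barrier in electronic energy above the minimum at the reactant end of the path at ωB97M-V/def2-TZVP//B3LYP-D3(BJ)/def2-SVP in the gas phase came out 8.9 kcal/mol too low. On where the saddle point lies along the path, the blind forecast that the transition state would be late holds: the saddle point is late. On the new bond to hydrogen, the blind forecast of 1.20 Å for C2-H1 at the transition state came out 0.01 Å too long, which counts as a hit. On the old bond to hydrogen, the forecast of 1.55 Å for C1-H1 came out 0.03 Å too short, which counts as a hit.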